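Let us read the bonds that have to be made and broken off the board, where the step stands as `Clc1ccccc1[C@@H:6]1[CH:7]=[CH:8][S:3]1>>Clc1ccccc1/[CH:6]=[CH:7]/[CH:8]=[S:3]`. S3-C6 breaks, and that is the one bond the drawing marks as lost. No new pair of atoms is joined: S3, C8, C7 and C6 are linked in that sequence on both sides. On the left, those four atoms make a ring of four, and C6 carries the chlorinated benzene ring. On the right the chain is open. In the drawing, C7-C6 rises to a double bond, S3-C8 rises to a double bond, and C8-C7 drops to a single bond. The step drawn here, read from left to right, is a four-electron ring opening of a 2H-thiete.

Our structures all come from one optimisation: the saddle point and the minima on both sides were optimised at B3LYP-D3(BJ)/def2-SVP in the gas phase. Every other level we write up is a single point on those structures. We have four questions on the board. How high is the barrier at the level of the geometry? What does each single point give for this one saddle point? What does each give for the energy between the two minima? How far does each barrier lie from the one at the geometry's own level? Unless something else is named, barriers are counted from the reactant at its lowest located minimum and given in electronic energy, in the gas phase, at B3LYP-D3(BJ)/def2-SVP.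

We start with the level of the geometry, where the calculation finds a 15.2 kcal/mol barrier in electronic energy above the reactant at its lowest located minimum at B3LYP-D3(BJ)/def2-SVP in the gas phase. The first single point on the board brings a 13.4 kcal/mol barrier in electronic energy above the reactant at its lowest located minimum at B3LYP/6-31G(d)//B3LYP-D3(BJ)/def2-SVP in the gas phase. Second comes a 21.6 kcal/mol barrier in electronic energy above the reactant at its lowest located minimum at M06-2X/6-311+G(d,p)//B3LYP-D3(BJ)/def2-SVP in the gas phase. Third, we write down a 22.5 kcal/mol barrier in electronic energy above the reactant at its lowest located minimum at M06-2X/def2-TZVP//B3LYP-D3(BJ)/def2-SVP in the gas phase. The fourth single point carries a 21.3 kcal/mol barrier in electronic energy above the reactant at its lowest located minimum at ωB97X-D/6-311+G(d,p)//B3LYP-D3(BJ)/def2-SVP in the gas phase.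

Now we turn to the right-hand side, the open chain `S=C/C=C/c1ccccc1Cl`, and set it against the ring `Clc1ccccc1[C@@H]1C=CS1`. The level of the geometry yields a reaction energy of -13.7 kcal/mol in electronic energy between the reactant and the product, each at its lowest located minimum at B3LYP-D3(BJ)/def2-SVP in the gas phase. The first single point brings a reaction energy of -16.9 kcal/mol in electronic energy between the reactant and the product, each at its lowest located minimum at B3LYP/6-31G(d)//B3LYP-D3(BJ)/def2-SVP in the gas phase. The second and third stand at a reaction energy of -8.2 kcal/mol in electronic energy between the reactant and the product, each at its lowest located minimum at M06-2X/6-311+G(d,p)//B3LYP-D3(BJ)/def2-SVP in the gas phase and a reaction energy of -7.8 kcal/mol in electronic energy between the reactant and the product, each at its lowest located minimum at M06-2X/def2-TZVP//B3LYP-D3(BJ)/def2-SVP in the gas phase. The fourth has a reaction energy of -8.2 kcal/mol in electronic energy between the reactant and the product, each at its lowest located minimum at ωB97X-D/6-311+G(d,p)//B3LYP-D3(BJ)/def2-SVP in the gas phase.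

To finish the board, we set each single point beside the level of the geometry, keeping the same sequence. For the first, in electronic energy in the gas phase, the change from B3LYP-D3(BJ)/def2-SVP to B3LYP/6-31G(d)//B3LYP-D3(BJ)/def2-SVP lowers the barrier, counted from the reactant at its lowest located minimum, by 1.8 kcal/mol. For the second, in electronic energy in the gas phase, the change from B3LYP-D3(BJ)/def2-SVP to M06-2X/6-311+G(d,p)//B3LYP-D3(BJ)/def2-SVP raises the barrier, counted from the reactant at its lowest located minimum, by 6.4 kcal/mol. For the third, in electronic energy in the gas phase, the change from B3LYP-D3(BJ)/def2-SVP to M06-2X/def2-TZVP//B3LYP-D3(BJ)/def2-SVP raises the barrier, counted from the reactant at its lowest located minimum, by 7.3 kcal/mol. And for the fourth, in electronic energy in the gas phase, the change from B3LYP-D3(BJ)/def2-SVP to ωB97X-D/6-311+G(d,p)//B3LYP-D3(BJ)/def2-SVP raises the barrier, counted from the reactant at its lowest located minimum, by 6.1 kcal/mol.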